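For the step `O=C1CC[N+:5](=[CH2:3])[N-:4]1.C[C:2]#[C:1]c1cc(F)cc(F)c1>>C[C:2]1=[C:1](c2cc(F)cc(F)c2)[CH2:3][N:5]2CCC(=O)[N:4]21`, how high is the barrier, and what does the transition state look like?

The forecaster could see only the structures, the bonds that change, the level, the medium and what was asked, with no number of the calculation in view. As drawn, from left to right, this step is a 1,3-dipolar cycloaddition of an azomethine imine to an alkyne. Partner A is `[CH2:3]=[N+:5]1CCC(=O)[N-:4]1`, which bears C3, N4 and N5, and partner B is `C[C:2]#[C:1]c1cc(F)cc(F)c1`, which bears C1 and C2.

As drawn, C3 is the methylene carbon on N5, and N4 is the ring nitrogen joined to the carbonyl carbon. In partner A, N5 bears the formal positive charge and N4 the formal negative charge. C1 carries the difluorophenyl ring, and C2 carries the methyl group. Two bonds form, C3-C1 and N4-C2. C3-N5 drops to a single bond, and C1-C2, drawn triple in partner B, is drawn double in the product. The product is drawn with two five-membered rings that share a nitrogen-nitrogen bond.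

The forecaster reasoned that partner B would react with some reluctance because its alkyne was internal and carried no strong acceptor. It reasoned that the carbonyl group would stabilise the dipole of partner A and so add to the climb. It argued that bringing two fragments into one ring should carry a free-energy cost of its own. The forecaster concluded that each of these would push the barrier up.

The forecaster mistook C3 for the nucleophilic end of the dipole with the largest frontier-orbital coefficient; in an azomethine imine the nucleophilic end, with the larger HOMO coefficient, is the terminal nitrogen, here N4. On that mistaken picture, it reasoned that N4 would be the less reactive end because of its conjugation into the carbonyl group. It argued that the difluorophenyl ring on C1 could delocalize charge as C3 approached. The forecaster inferred that C3-C1 would be the shorter of the two new bonds at the transition state. It expected both bonds to be still long there. It judged that the transition state would sit central along the path.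

Now to the calculation, and to the height of the climb. Unless something else is named, barriers are counted from the complex of the two partners and given in free energy (low modes after Grimme, 1 atm), in the gas phase, at ωB97X-D/def2-TZVP//B3LYP-D3(BJ)/def2-SVP. The calculation gives the step a 22.6 kcal/mol barrier at ωB97X-D/def2-TZVP//B3LYP-D3(BJ)/def2-SVP in the gas phase, in free energy (low modes after Grimme, 1 atm), above the complex of the two partners. The blind forecast of 24.0 kcal/mol for the barrier in free energy (low modes after Grimme, 1 atm) above the complex of the two partners at ωB97X-D/def2-TZVP//B3LYP-D3(BJ)/def2-SVP in the gas phase turned out 1.4 kcal/mol too high, which counts as a hit. The whole step comes with a reaction energy of -43.0 kcal/mol at ωB97X-D/def2-TZVP//B3LYP-D3(BJ)/def2-SVP in the gas phase, in free energy (low modes after Grimme, 1 atm), between the minima at the two ends of the path.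

The geometry comes next, beginning with the carbon-carbon bond at the methylene end. The path ends with a C3-C1 distance of 1.52 Å at the product end of the path, and the saddle point has a C3-C1 distance of 2.18 Å at the transition state. The forecast of 2.20 Å for C3-C1 turned out 0.02 Å too long, which counts as a hit.

Now the bond from the ring nitrogen to the methyl-bearing alkyne carbon. Its value in the optimised structures is an N4-C2 distance of 1.39 Å at the product end of the path, and the saddle point has an N4-C2 distance of 2.25 Å at the transition state. The forecast of 2.38 Å for N4-C2 turned out 0.13 Å too long, which counts as a hit.

What do the frontier orbitals of the two partners offer each other? Partner A has the HOMO of partner A at -6.2 eV at B3LYP-D3(BJ)/def2-SVP and the LUMO of partner A at -1.7 eV at B3LYP-D3(BJ)/def2-SVP. Partner B has the HOMO of partner B at -6.6 eV at B3LYP-D3(BJ)/def2-SVP and the LUMO of partner B at -1.3 eV at B3LYP-D3(BJ)/def2-SVP. The gap from the HOMO of partner A to the LUMO of partner B at B3LYP-D3(BJ)/def2-SVP, 4.9 eV, and the gap from the HOMO of partner B to the LUMO of partner A at B3LYP-D3(BJ)/def2-SVP, 4.9 eV, are about the same.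

The charges and the bonds in motion remain, and bond orders are Wiberg bond orders in the IAO basis and charges are IAO charges, at B3LYP-D3(BJ)/def2-SVP. Between the partners, partner A has given up 0.03 e of charge at the transition state, and partner B has taken up 0.03 e of charge at the transition state. The methylene carbon shows -0.22 e on C3 at the reactant end of the path beside -0.15 e on C3 at the transition state. The ring nitrogen shows -0.35 e on N4 at the reactant end of the path beside -0.30 e on N4 at the transition state.

The new bonds stand at a C3-C1 bond order of 0.33 and an N4-C2 bond order of 0.27. The multiple bonds of the partners show a C3-N5 bond order of 1.40 and a C1-C2 bond order of 2.37. C3-C1 has covered 33% of the way to its product bond order, and N4-C2 has covered 25% of the way to its product bond order. Along the path the bonds change in one stage, with a synchronicity of 0.85 at the transition state. The two forming bonds have made 29% of their change in bond order on average at the transition state. The blind forecast that the transition state would be central does not hold: the saddle point is early.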